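`CO[c:3]1o[cH:8][cH:9][cH:2]1.Fc1cccc(C[CH:4]=[O:5])c1`

A methoxy group sits on C3 of the furan ring, right beside the ring oxygen, and C8 on the other side of that oxygen carries a hydrogen. The aldehyde carbon C4 carries a hydrogen and a methylene linked to a fluorinated benzene ring, and O5 is its carbonyl oxygen. The step as drawn is `CO[c:3]1o[cH:8][cH:9][cH:2]1.Fc1cccc(C[CH:4]=[O:5])c1>>CO[C@@:3]12O[C@@H:8]([CH:9]=[CH:2]1)[C@@H:4](Cc1cccc(F)c1)[O:5]2`. As drawn, from left to right, this step is a hetero-Diels-Alder reaction of a diene with a heterodienophile.

Which bonds change? The new bonds are C8-C4 and C3-O5. C4-O5 drops to a single bond, C8-C9 and C2-C3 drop to single bonds, and C9-C2 rises to a double bond. C3 ends up bound to three oxygens. The transition state is endo, and the reacting atoms form a ring of six atoms.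

How high should the climb be, and where should the step end? The forecaster thought the methoxy group on C3 would make the step plausible at all. It reasoned that an aldehyde would be a poor partner without a catalyst. It reasoned that the furan would have to give up the stabilisation of its ring at the transition state. For the end of the step, the forecaster reasoned that two new sigma bonds would replace two pi bonds. It reasoned that the loss from the furan ring would offset part of that gain. It concluded that the product would lie below the separated molecules.

How high is the barrier in the calculation? Here the level is ωB97M-V/def2-TZVP//B3LYP-D3(BJ)/def2-SVP in the gas phase, energies are told in electronic energy and a barrier is measured from the separated molecules, save where something else is named. The saddle point has a barrier of 13.3 kcal/mol above the separated molecules, in electronic energy at ωB97M-V/def2-TZVP//B3LYP-D3(BJ)/def2-SVP in the gas phase. The blind forecast of 27.0 kcal/mol for the barrier in electronic energy above the separated molecules at ωB97M-V/def2-TZVP//B3LYP-D3(BJ)/def2-SVP in the gas phase lies 13.7 kcal/mol over the calculated value.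

Does the number depend on where the count starts? Counted from the complex, the same saddle point has a barrier of 18.1 kcal/mol above the complex of the two partners, in electronic energy at ωB97M-V/def2-TZVP//B3LYP-D3(BJ)/def2-SVP in the gas phase. How far apart do the two zeros lie? Counted from the complex of the two partners the barrier in electronic energy at B3LYP-D3(BJ)/def2-SVP in the gas phase is 8.0 kcal/mol higher than counted from the separated molecules. One caution: in a basis of this size each partner borrows the other's basis functions once the two are close, which lowers the complex and the transition state by a few kcal/mol against the separated molecules (basis-set superposition).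

What do other levels give on the same geometries? The barrier in electronic energy above the separated molecules in the gas phase, always with the saddle point and the minima on both sides as optimised at B3LYP-D3(BJ)/def2-SVP, comes to 9.6 kcal/mol at B3LYP-D3(BJ)/def2-SVP, 14.8 kcal/mol at B3LYP-D3(BJ)/def2-TZVP, 13.4 kcal/mol at M06-2X/6-311+G(d,p), 11.3 kcal/mol at ωB97X-D/def2-SVP and 13.3 kcal/mol at ωB97M-V/def2-TZVP. Set against the level of the geometry, the shifts come one at a time. First, in electronic energy in the gas phase, the change from B3LYP-D3(BJ)/def2-SVP to B3LYP-D3(BJ)/def2-TZVP//B3LYP-D3(BJ)/def2-SVP raises the barrier, counted from the separated molecules, by 5.2 kcal/mol. Next, in electronic energy in the gas phase, the change from B3LYP-D3(BJ)/def2-SVP to M06-2X/6-311+G(d,p)//B3LYP-D3(BJ)/def2-SVP raises the barrier, counted from the separated molecules, by 3.8 kcal/mol. Finally, in electronic energy in the gas phase, the change from B3LYP-D3(BJ)/def2-SVP to ωB97X-D/def2-SVP//B3LYP-D3(BJ)/def2-SVP raises the barrier, counted from the separated molecules, by 1.7 kcal/mol.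

Where does the step lead? The step has a -7.3 kcal/mol reaction energy between the separate, relaxed molecules of the two sides, in electronic energy at ωB97M-V/def2-TZVP//B3LYP-D3(BJ)/def2-SVP in the gas phase. The blind forecast of -5.0 kcal/mol for the reaction energy in electronic energy between the separate, relaxed molecules of the two sides at ωB97M-V/def2-TZVP//B3LYP-D3(BJ)/def2-SVP in the gas phase lies 2.3 kcal/mol over the calculated value. The path has a -1.0 kcal/mol reaction energy between the minima at the two ends of the path, in electronic energy at ωB97M-V/def2-TZVP//B3LYP-D3(BJ)/def2-SVP in the gas phase. It also has a 5.5 kcal/mol reaction energy between the minima at the two ends of the path, in electronic energy at B3LYP-D3(BJ)/def2-SVP in the gas phase.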